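The step joins two molecules, `[Cl:1][C:6][Cl:9]` and `CC[C:4]#[C:8]C(=O)OC`, to give `CC[C:4]1=[C:8](C(=O)OC)[C:6]1([Cl:1])[Cl:9]`. In the first partner, C6 carries the two chlorine atoms Cl1 and Cl9 and nothing else. In the second, C4 and C8 share a triple bond; C4 bears an ethyl group and C8 bears the methyl ester group. In the product C6 is joined to both carbons, so a three-membered ring has closed. C6-C4 forms and C6-C8 forms in the same step, while both chlorine atoms stay on C6.

The forecaster reasoned that the carbene would seek electron density from the triple bond. It reasoned that the ester group should make the alkyne a poorer donor, so that the barrier should be real and not vanishing. The forecaster argued that the strained ring of the product would already be felt on the way up, which should add to the climb. For the reaction energy, the forecaster thought that two new carbon-carbon bonds bought with one pi bond should release much energy, but that the ring should take a large portion back.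

A convention is needed before any value can be quoted: energies are given in electronic energy at ωB97M-V/def2-TZVP//B3LYP-D3(BJ)/def2-SVP in the gas phase, unless something else is named, and a barrier is counted from the separated molecules. For the saddle point of this addition the calculation finds a barrier in electronic energy above the separated molecules at ωB97M-V/def2-TZVP//B3LYP-D3(BJ)/def2-SVP in the gas phase that comes to 0.2 kcal/mol. On the height of the climb, the blind forecast of 10.0 kcal/mol for the barrier in electronic energy above the separated molecules at ωB97M-V/def2-TZVP//B3LYP-D3(BJ)/def2-SVP in the gas phase was 9.8 kcal/mol too high. The other side of the step is described by a reaction energy in electronic energy between the separate, relaxed molecules of the two sides at ωB97M-V/def2-TZVP//B3LYP-D3(BJ)/def2-SVP in the gas phase that comes to -68.6 kcal/mol. The blind forecast of -45.0 kcal/mol for the reaction energy in electronic energy between the separate, relaxed molecules of the two sides at ωB97M-V/def2-TZVP//B3LYP-D3(BJ)/def2-SVP in the gas phase was 23.6 kcal/mol too high.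

The same saddle point can be quoted in other kinds of energy. With the vibrational ground state included, going from electronic energy to electronic energy with zero-point energy at B3LYP-D3(BJ)/def2-SVP in the gas phase moves the barrier, counted from the separated molecules, by 0.7 kcal/mol, which counts as about the same. Going from electronic energy to enthalpy at B3LYP-D3(BJ)/def2-SVP in the gas phase moves the barrier, counted from the separated molecules, by 0.6 kcal/mol, which counts as about the same. The free energy of activation is the difference in free energy between the saddle point and the chosen starting point, at a stated temperature and standard state. In its harmonic form, going from electronic energy to free energy (harmonic, 1 atm) at B3LYP-D3(BJ)/def2-SVP in the gas phase raises the barrier, counted from the separated molecules, by 12.6 kcal/mol. With the low modes treated after Grimme and the standard state changed, the optimised structures yield a barrier in free energy (low modes after Grimme, 1 M) above the separated molecules at ωB97M-V/def2-TZVP//B3LYP-D3(BJ)/def2-SVP in the gas phase that comes to 11.7 kcal/mol.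

What remains is the starting point of the count. The two partners form a complex before they react, and from that complex the computed value is a barrier in electronic energy above the complex of the two partners at ωB97M-V/def2-TZVP//B3LYP-D3(BJ)/def2-SVP in the gas phase that comes to 5.0 kcal/mol. In the corresponding free energy the same count shows a barrier in free energy (low modes after Grimme, 1 M) above the complex of the two partners at ωB97M-V/def2-TZVP//B3LYP-D3(BJ)/def2-SVP in the gas phase that comes to 6.0 kcal/mol. At the level of the geometries, counted from the complex of the two partners the barrier in electronic energy at B3LYP-D3(BJ)/def2-SVP in the gas phase is 7.1 kcal/mol higher than counted from the separated molecules. The depth of the complex is no sharp number here: in a double-zeta basis close partners borrow each other's basis functions, and that lowers both the complex and the transition state by a few kcal/mol against the separated molecules.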